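The bond to break in `C[C@@H:8]1[C:3](=O)[CH:4]=[C:7]1c1ccncc1` is C3-C8. No bond forms between atoms that start apart. I commit to that and read the drawing atom by atom.

The ring holds four carbon atoms. C3 carries the carbonyl oxygen. C4 carries a hydrogen and has a double bond to C7. C7 carries the pyridine ring. C8 carries the methyl group and a hydrogen, and it is bonded to C3 and to C7.

Now I cut C3-C8 and redraw what remains. C3-C4 rises to a double bond. C7-C8 rises to a double bond. C4-C7 drops to a single bond. C3 then has double bonds to C4 and to its oxygen. The ring is gone and an open chain stands in its place. The chain runs C8, C7, C4, C3. I check the substituents. The oxygen stays on C3. C4 keeps its hydrogen. C7 keeps the pyridine ring. C8 keeps its methyl group and its hydrogen. No atom moves from one carbon to another. The pyridine ring is untouched as drawn. One molecule goes in and one molecule comes out.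

That settles the bonds. It leaves the alkene. C8 has two different groups on it, the methyl group and a hydrogen. C7 has two different groups on it, the pyridine ring and the rest of the chain. Two arrangements exist around C7-C8, and each gets its own path. I write them both out: `C[C@@H:8]1[C:3](=O)[CH:4]=[C:7]1c1ccncc1>>C/[CH:8]=[C:7](/c1ccncc1)[CH:4]=[C:3]=O` for the E-alkene path and `C[C@@H:8]1[C:3](=O)[CH:4]=[C:7]1c1ccncc1>>C/[CH:8]=[C:7](\c1ccncc1)[CH:4]=[C:3]=O` for the Z-alkene path. The same bond breaks on both. Only the name of the alkene separates them.

Two questions are open at this point. How high is each barrier? What separates the two transition states?

Before I go along the paths, I fix my terms. The charges are IAO charges and the bond orders are of Wiberg's kind, in the IAO basis, at B3LYP-D3(BJ)/def2-SVP.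

Where does the saddle point stand between reactant and product on each path? The transition state is central in both paths.

Now I need the height of each saddle point. Energies are given in electronic energy at ωB97M-V/def2-TZVP//B3LYP-D3(BJ)/def2-SVP in the gas phase, unless something else is named, and a barrier is counted from the reactant at its lowest located minimum. Both paths start from the one reactant, and I set them side by side. From the Z-alkene path to the E-alkene path the barrier in electronic energy above the reactant at its lowest located minimum at ωB97M-V/def2-TZVP//B3LYP-D3(BJ)/def2-SVP in the gas phase goes up by 3.5 kcal/mol, from 27.8 kcal/mol to 31.3 kcal/mol. For the fork as I drew it, the Z-alkene path is favoured over the E-alkene path, of the paths computed.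

Next I ask what separates the two saddle points. I start with the two atoms of the breaking bond, C3 and C8. The two paths are about the same in the charge on C3 and the charge on C8, all at the transition state.

Then I go to the far end of each path, where each alkene stands finished. The reaction energy in electronic energy between the reactant and the product, each at its lowest located minimum at ωB97M-V/def2-TZVP//B3LYP-D3(BJ)/def2-SVP in the gas phase on the Z-alkene path, 0.8 kcal/mol, and that on the E-alkene path, 0.3 kcal/mol, are about the same.

One more comparison remains, on the two saddle points themselves. The barrier in electronic energy above the reactant at its lowest located minimum at B3LYP-D3(BJ)/def2-SVP in the gas phase on the Z-alkene path, 25.0 kcal/mol, is lower than that on the E-alkene path, 28.4 kcal/mol.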